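I start with what the forecaster could see. It had the two drawn structures, the list of bonds that change, the method and the medium. It had no energy, no length, no bond order.

Here is the reactant: `C=[C:6](N)[C:4](=[O:5])/[C:2](O)=[CH:8]\N`. Here is the product: `C=[C:6](N)[CH:8](N)[C:2](O)=[C:4]=[O:5]`. I read them atom by atom. C6 bears an amino group and a terminal methylene. C4 is the carbonyl carbon, with O5 on it. C2 bears the hydroxyl group. C8 bears one hydrogen and an amino group. In the reactant C6 is joined to C4. In the product C6 is joined to C8. So C4-C6 breaks and C6-C8 forms. C2 lies between C4 and C8. The reacting atoms C4, C2, C8 and C6 make a ring of four atoms at the transition state. C2-C8 drops to a single bond. C4-C2 rises to a double bond. C4 then carries two double bonds, one to C2 and one to O5.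

Now the forecast. The forecaster reasoned that no easy route is open to this shift. It pictured C6 crossing over C2 through a tight four-centre arrangement. It mistakenly thought that the amino group on C6, in fact a π donor that stabilises positive charge there, would let the migrating carbon carry negative charge. To the forecaster C8 should be a poor partner for such a carbon, since the hydroxyl group on C2 and the amino group on C8 would feed electrons to it. It expected that mismatch to push the barrier up. On the same mistaken premise, it expected the amino group on C6 to give a mild compensation. The forecaster argued that the reactant's conjugation would be given up along the way, which should cost energy as well. From these costs it guessed a high barrier. For the geometry, the forecaster pictured C6 bridging both sites almost evenly. It expected the old bond to be stretched but still present. It expected the new bond to be the longer of the two. It guessed a central transition state.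

I turn to the calculation, geometry before energy. I take the new bond. The optimised saddle point has C6-C8 measuring 1.94 Å at the transition state. On this length, the forecast of 2.15 Å for C6-C8 was 0.21 Å too long. For scale, the finished bond is C6-C8 measuring 1.52 Å at the product end of the path.

Now the old bond. It starts as C4-C6 measuring 1.50 Å at the reactant end of the path. The saddle point shows C4-C6 measuring 1.82 Å at the transition state. The forecast of 1.95 Å for C4-C6 was 0.13 Å too long, which counts as a hit.

How far has each bond come? I need a convention here: the charges are IAO charges and the bond orders are of Wiberg's kind, in the IAO basis, at B3LYP-D3(BJ)/def2-SVP. With that in hand, C6-C8 has made 48% of its change in bond order at the transition state, and C4-C6 has made 48% of its change in bond order. As for where the saddle point lies on the path, the blind forecast that the transition state would be central holds: the transition state is central.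

What is left is the height. One convention for the energy: what follows is electronic energy at M06-2X/def2-TZVP on geometries from B3LYP-D3(BJ)/def2-SVP in the gas phase wherever nothing else is named, with each barrier counted from the minimum at the reactant end of the path. The calculation gives a barrier in electronic energy above the minimum at the reactant end of the path at M06-2X/def2-TZVP//B3LYP-D3(BJ)/def2-SVP in the gas phase that comes to 68.8 kcal/mol. Set against that number, the blind forecast of 45.0 kcal/mol for the barrier in electronic energy above the minimum at the reactant end of the path at M06-2X/def2-TZVP//B3LYP-D3(BJ)/def2-SVP in the gas phase was 23.8 kcal/mol too low.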